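Six atoms carry every change in `C/[CH:6]=[CH:9]\[CH2:8][O:3]/[CH:7]=[CH:5]/C1OCCO1`: O3, C7, C5, C6, C9 and C8, which at the saddle point form a ring of six in a chair shape. Read round the drawn reactant, O3 is bonded to C7 and to C8, C7 is doubly bonded to C5, and C9 is doubly bonded to C6. The two ends that are still apart are C5 and C6.

What has to happen to reach `C[C@@H:6]([CH:9]=[CH2:8])[C@H:5](C1OCCO1)[CH:7]=[O:3]`? C5-C6 forms and O3-C8 breaks. C7-O3 rises to a double bond, giving the aldehyde group, and C8-C9 rises to a double bond, giving the terminal vinyl group. C5-C7 drops to a single bond, and C9-C6 drops to a single bond. The dioxolane ring on C5 and the methyl group on C6 are carried along unchanged, and both C5 and C6 become stereocentres.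

How high is the saddle point, and what does that question mean when one stationary point can be quoted in several kinds of energy and at several levels? A convention comes before any value: what follows is electronic energy at ωB97M-V/def2-TZVP on geometries from B3LYP-D3(BJ)/def2-SVP in the gas phase wherever nothing else is named, with each barrier counted from the reactant at its lowest located minimum.

How high is the bare electronic climb? The calculation finds a barrier of 32.9 kcal/mol in electronic energy above the reactant at its lowest located minimum at ωB97M-V/def2-TZVP//B3LYP-D3(BJ)/def2-SVP in the gas phase.

What does the zero-point energy do to it? With that term included, the same saddle point has a barrier of 31.6 kcal/mol in electronic energy with zero-point energy above the reactant at its lowest located minimum at ωB97M-V/def2-TZVP//B3LYP-D3(BJ)/def2-SVP in the gas phase. For the thermal step that comes next, going from electronic energy to enthalpy at B3LYP-D3(BJ)/def2-SVP in the gas phase lowers the barrier, counted from the reactant at its lowest located minimum, by 1.8 kcal/mol.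

And the free energy? In the harmonic treatment the computed value is a barrier of 33.5 kcal/mol in free energy (harmonic, 1 atm) above the reactant at its lowest located minimum at ωB97M-V/def2-TZVP//B3LYP-D3(BJ)/def2-SVP in the gas phase.

Does the standard state matter here? The standard state of a free energy for dissolved species is a fixed reference concentration of each species, in place of the fixed reference pressure used for a gas. Under that other reference, the step shows a barrier of 33.5 kcal/mol in free energy (harmonic, 1 M) above the reactant at its lowest located minimum at ωB97M-V/def2-TZVP//B3LYP-D3(BJ)/def2-SVP in the gas phase.

What do other levels make of the same geometries? Side by side, with the saddle point and the minima on both sides kept as optimised at B3LYP-D3(BJ)/def2-SVP, the barrier in electronic energy above the reactant at its lowest located minimum in the gas phase comes to 26.9 kcal/mol at B3LYP-D3(BJ)/def2-SVP, 31.1 kcal/mol at B3LYP/6-31G(d), 25.6 kcal/mol at B3LYP-D3(BJ)/6-31G(d), 33.9 kcal/mol at ωB97X-D/def2-SVP and 32.9 kcal/mol at ωB97M-V/def2-TZVP. Against the level of the geometry itself, in electronic energy in the gas phase, the change from B3LYP-D3(BJ)/def2-SVP to B3LYP/6-31G(d)//B3LYP-D3(BJ)/def2-SVP raises the barrier, counted from the reactant at its lowest located minimum, by 4.2 kcal/mol. With the dispersion term kept, in electronic energy in the gas phase, the change from B3LYP-D3(BJ)/def2-SVP to B3LYP-D3(BJ)/6-31G(d)//B3LYP-D3(BJ)/def2-SVP lowers the barrier, counted from the reactant at its lowest located minimum, by 1.3 kcal/mol. For the third of them, in electronic energy in the gas phase, the change from B3LYP-D3(BJ)/def2-SVP to ωB97X-D/def2-SVP//B3LYP-D3(BJ)/def2-SVP raises the barrier, counted from the reactant at its lowest located minimum, by 7.1 kcal/mol.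

One question on the free energy remains: what comes out when the low modes are treated after Grimme? Handled that way, the step has a barrier of 32.8 kcal/mol in free energy (low modes after Grimme, 1 atm) above the reactant at its lowest located minimum at ωB97M-V/def2-TZVP//B3LYP-D3(BJ)/def2-SVP in the gas phase.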